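Question: for the rearrangement of `[H]/[O+:1]=[C-:2]/[CH:5](C)[CH:3](N)N=C` to `C=N[CH:3](N)/[C:2]([OH:1])=[CH:5]\C`, name the bonds that change, follow them along the path, and give the position of the transition state and the barrier.

The bonds change within a ring of three atoms: C2, C3 and C5. In the reactant C5 is the middle atom. It carries a methyl group and a hydrogen, and it is joined on one side to C2 and on the other side to C3. C2 is drawn with a formal negative charge and a double bond to O1, which bears a hydrogen and a formal positive charge. C3 carries an amino group, a hydrogen and the nitrogen of a methylene imine group. In the product C2 is the middle atom, with the hydroxyl oxygen O1 attached to it. The whole carbon group at C3 has therefore moved from one neighbour to the other.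

Reading the two structures against each other gives four changes. C3-C2 forms. C3-C5 breaks. C2-O1 drops to a single bond, so that both formal charges vanish. C2-C5 rises to a double bond, and the methyl group ends up on this new alkene. No hydrogen moves, and the imine and the amino group at C3 are drawn alike on both sides.

Three questions are open. How do the lengths of C3-C2 and C3-C5 stand at chosen points of the path? Where in the stretch of bond change does the transition state lie? How high is the barrier?

Two conventions come in now. For the energies, unless something else is named, an energy here is an electronic energy at B3LYP-D3(BJ)/def2-SVP in the gas phase, and a barrier is counted from the minimum at the reactant end of the path. For the bonds, the bond orders are of Wiberg's kind, in the IAO basis.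

The place to look is the migrating carbon C3 and its two distances within the ring, one to the carbon it is attached to in the reactant and one to the carbon it is attached to in the product. The calculation gives a point on the reactant side of the path: at 24% of the stretch of the path in which the bonds change the electronic energy at B3LYP-D3(BJ)/def2-SVP in the gas phase is 17.2 kcal/mol above the minimum at the reactant end of the path, with C3-C2 at 2.17 Å (bond order 0.14), C3-C5 at 1.75 Å (0.76).

The next thing to look at is the top of the profile, again with the same two distances from C3 and their bond orders. As to its position, the calculation gives that the transition state lies at 56% of the stretch of the path in which the bonds change. There C3 is held between both of its ring partners: at 56% of the stretch of the path in which the bonds change the electronic energy at B3LYP-D3(BJ)/def2-SVP in the gas phase is 32.3 kcal/mol above the minimum at the reactant end of the path, with C3-C2 at 1.92 Å (bond order 0.45), C3-C5 at 2.03 Å (0.41).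

Does each of the two bonds at C3 have a point at which its change is halfway through? For the new bond the calculation gives that C3-C2 reaches half of its change at 58% of the stretch of the path in which the bonds change. For the old bond it gives that C3-C5 reaches half of its change at 51% of that stretch. On the overall form of the profile, the path runs in one stage.

What remains is the height of the barrier. For the migration of C3 the calculation gives a 32.3 kcal/mol barrier in electronic energy above the minimum at the reactant end of the path at B3LYP-D3(BJ)/def2-SVP in the gas phase. On the same geometries the second method gives a 35.1 kcal/mol barrier in electronic energy above the minimum at the reactant end of the path at ωB97M-V/def2-TZVP//B3LYP-D3(BJ)/def2-SVP in the gas phase.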